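`O=CC[C@@H]1[NH:5][CH2:3]1`

Two bonds are at issue in this case: C3-H3 breaks and N5-H3 forms. The reactant `O=CC[C@@H]1[NH:5][CH2:3]1` is an aziridine whose substituted ring carbon carries a two-carbon chain ending in an aldehyde group; C3 is the unsubstituted ring carbon and N5 is the ring nitrogen bonded to it. The hydrogen H3 leaves C3 and arrives at its direct neighbour N5. The product `O=CC[C@@H]1[NH2+:5][CH-:3]1` keeps the ring and the side chain as drawn, but now carries a formal negative charge on C3 and a formal positive charge on N5, which holds two hydrogens. At the saddle point the reacting atoms C3, H3 and N5 form a ring of three atoms. The aldehyde group takes no part in the list of changing bonds.

What this case is used for is a narrow matter. The saddle point and the minima on either side of it were optimised at B3LYP-D3(BJ)/def2-SVP, and every other level enters as a single point on those geometries. How high is the barrier for moving H3 across one bond, and how much does the number move when the level is exchanged? How costly is the charge-separated product relative to the reactant? A convention comes before any number: unless something else is named, an energy here is an electronic energy at B3LYP-D3(BJ)/def2-SVP in the gas phase, and a barrier is counted from the minimum at the reactant end of the path.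

For the geometry's own level the calculation gives a barrier of 67.3 kcal/mol in electronic energy above the minimum at the reactant end of the path at B3LYP-D3(BJ)/def2-SVP in the gas phase. The product end is described by a reaction energy of 54.0 kcal/mol in electronic energy between the minima at the two ends of the path at B3LYP-D3(BJ)/def2-SVP in the gas phase.

The closest relative by name is the same functional with its dispersion term removed, for which the calculation gives a barrier of 67.7 kcal/mol in electronic energy above the minimum at the reactant end of the path at B3LYP/def2-SVP//B3LYP-D3(BJ)/def2-SVP in the gas phase. On that term itself, at B3LYP-D3(BJ)/def2-SVP, in electronic energy, the D3(BJ) dispersion term moves the barrier, counted from the minimum at the reactant end of the path, by 0.3 kcal/mol, which counts as about the same. The product end at this level is given as a reaction energy of 54.3 kcal/mol in electronic energy between the minima at the two ends of the path at B3LYP/def2-SVP//B3LYP-D3(BJ)/def2-SVP in the gas phase.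

Next in the sequence come the two triple-zeta single points, each with another functional. For the Minnesota functional the calculation gives a barrier of 68.6 kcal/mol in electronic energy above the minimum at the reactant end of the path at M06-2X/def2-TZVP//B3LYP-D3(BJ)/def2-SVP in the gas phase. Against the level of the geometry, going from B3LYP-D3(BJ)/def2-SVP to M06-2X/def2-TZVP//B3LYP-D3(BJ)/def2-SVP, in electronic energy in the gas phase, raises the barrier, counted from the minimum at the reactant end of the path, by 1.3 kcal/mol. The accompanying value for the product is a reaction energy of 53.2 kcal/mol in electronic energy between the minima at the two ends of the path at M06-2X/def2-TZVP//B3LYP-D3(BJ)/def2-SVP in the gas phase.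

For the range-separated functional the calculation gives a barrier of 66.2 kcal/mol in electronic energy above the minimum at the reactant end of the path at ωB97M-V/def2-TZVP//B3LYP-D3(BJ)/def2-SVP in the gas phase, and its product end is given as a reaction energy of 52.0 kcal/mol in electronic energy between the minima at the two ends of the path at ωB97M-V/def2-TZVP//B3LYP-D3(BJ)/def2-SVP in the gas phase. What is shown concerns these four levels and this one saddle point only, and the remaining comparison is that going from B3LYP-D3(BJ)/def2-SVP to ωB97M-V/def2-TZVP//B3LYP-D3(BJ)/def2-SVP, in electronic energy in the gas phase, lowers the barrier, counted from the minimum at the reactant end of the path, by 1.1 kcal/mol.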